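`C[c:7]1[n:1][n:5][cH:2][n:4][n:6]1.CCOC(=O)/[CH:10]=[CH:3]/C>>CCOC(=O)[C@H:10]1[C@@:7]2(C)[N:1]=[N:5][C@H:2]([N:4]=[N:6]2)[C@@H:3]1C`

`C[c:7]1[n:1][n:5][cH:2][n:4][n:6]1.C/[CH:10]=[CH:3]/C>>C[C@@:7]12[N:1]=[N:5][C@@H:2]([N:4]=[N:6]1)[C@@H:3](C)[C@@H:10]2C`

The two reactions shown share their class: either one, taken from left to right as drawn, is a Diels-Alder reaction of an azine with an alkene or allene.

Notes to self. Same in both the ethoxycarbonyl member and the methyl member: the left-hand side holds two molecules, and the first of them is identical in each, a six-membered ring of four nitrogens and two carbons. In that ring C7 carries a methyl group and C2 a hydrogen, with the nitrogen pairs N1-N5 and N6-N4 linking them. The second molecule is an alkene with the double bond C10-C3, and C3 carries a methyl group. The right-hand side of each member is one bridged molecule: C7 and C2 are the bridgeheads, joined by three bridges of two atoms each, N1-N5, N6-N4 and C10-C3.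

For both members, two bonds form, C7-C10 and C2-C3. Every pair of atoms bonded on the left-hand side is still bonded on the right-hand side; what is gone is double-bond character. C10-C3 drops to a single bond, and C7-N1, C7-N6, N5-C2 and N4-C2 drop to single bonds. N1-N5 and N6-N4 rise to double bonds.

The one change between the members is the group on C10: the ethoxycarbonyl member has an ethoxycarbonyl group there, the methyl member a methyl group. On the left-hand side this group sits on an alkene carbon, directly on an atom whose bonds change. On the right-hand side it sits on the same atom, C10, now bonded to C7 and C3.

Neither the level nor the medium changes: each number is a reaction energy at B3LYP-D3(BJ)/def2-SVP in the gas phase; a difference of 1.0 kcal/mol or less is too close to call; above that, the lower reaction energy is the more negative or less positive one; both reaction energies are defined alike: the difference between the separate, relaxed molecules of the two sides, with the left-hand side subtracted; the four numbers rest on the structures optimised at B3LYP-D3(BJ)/def2-SVP, on which the harmonic frequencies are computed at the same level; free energy is meant at 298.15 K, with each molecule as an ideal gas at 1 atm; two molecules end as one in both reactions: translation and rotation are given up for vibration, a loss of entropy that the free energy counts and the electronic energy does not.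

For the reaction energy in electronic energy the calculation returns -18.7 kcal/mol for the ethoxycarbonyl member and -21.5 kcal/mol for the methyl member: the methyl member is lower in reaction energy by 2.8 kcal/mol.

The ethoxycarbonyl member has a reaction energy of 2.0 kcal/mol in free energy, the methyl member one of -1.4 kcal/mol; the two differ by 3.4 kcal/mol, with the methyl member the lower.

The difference, the methyl member's reaction energy less the ethoxycarbonyl member's, is what a formal exchange would cost or give: the methyl member's reaction forwards together with the ethoxycarbonyl member's backwards.

The ethoxycarbonyl member's reaction energy shifts by +20.7 kcal/mol between electronic energy and free energy; the methyl member's shifts by +20.1 kcal/mol; the difference reads -2.8 kcal/mol in electronic energy and -3.4 kcal/mol in free energy and so changes by 0.6 kcal/mol.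

From 277 reactions of this class 319 pairs were formed and counted: the median sizes are 18.9 kcal/mol for the shift of a reaction energy and 0.6 kcal/mol for the change of a difference; in eight pairs out of ten the change stays at 1.1 kcal/mol or less; for the 233 pairs that can be ranked in electronic energy, the ranking in free energy is the same in 213, reversed in none and too close to call in 20; this pair is one of the pairs counted for the class.

For a pair of the class that was not counted, estimate the difference in free energy by the one in electronic energy; eight times out of ten the two lie within 1.1 kcal/mol; the lower member stays the lower in 213 of 233 pairs that can be ranked; one reaction energy alone shifts by 18.9 kcal/mol in the median, at least double the 0.6 kcal/mol of a difference; the counts compare one setting with the other and give no verdict on the harmonic treatment.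

Held against that rule, this pair's difference changes by 0.6 kcal/mol, within the rule's 1.1 kcal/mol; the methyl member stays the lower member, in electronic energy and in free energy.

How often such an estimate holds was counted on some computed cases of the class; for further cases it may hold less often.

With the geometries unchanged, a better level, ωB97M-V/def2-TZVP, gives electronic reaction energies of -22.1 kcal/mol for the ethoxycarbonyl member and -25.3 kcal/mol for the methyl member. In free energy that makes -1.4 kcal/mol for the ethoxycarbonyl member, too near zero to call uphill or downhill.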